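The case is best approached through the two starting structures as drawn. In `Br[C:3]([CH:7]=[CH2:9])=[CH2:2]` a bromine stands on C3, the inner carbon bonded to the methylene end C2 and to C7, and C7 carries the second methylene end, C9. In `FC[CH:4]=[O:1]` a fluoromethyl group stands on the carbonyl carbon C4, which is double-bonded to O1.

These two molecules can be connected in two ways. The meta connection, drawn as `Br[C:3]([CH:7]=[CH2:9])=[CH2:2].FC[CH:4]=[O:1]>>FC[C@@H:4]1[CH2:2][C:3](Br)=[CH:7][CH2:9][O:1]1`, joins C2 to C4 and C9 to O1 and gives `FC[C@@H]1CC(Br)=CCO1`. The para connection, drawn for the endo form as `Br[C:3]([CH:7]=[CH2:9])=[CH2:2].FC[CH:4]=[O:1]>>FC[C@H:4]1[CH2:9][CH:7]=[C:3](Br)[CH2:2][O:1]1`, joins C9 to C4 and C2 to O1 and gives a product drawn as `FC[C@H:4]1[CH2:9][CH:7]=[C:3](Br)[CH2:2][O:1]1` there and as `FC[C@@H:4]1[CH2:9][CH:7]=[C:3](Br)[CH2:2][O:1]1` in the exo form. These are mirror images, and each para path gives both. Either way C3-C7 rises to a double bond, while C2-C3, C7-C9 and C4-O1 each drop to a single bond. Each connection comes in an endo and an exo form, four paths in all, and the reacting atoms of each form a ring of six atoms at the transition state.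

From the structures alone, C4 should be the electron-poor end of the aldehyde. The forecaster reasoned that the bond to C4 would run ahead of the bond to O1, so that the more nucleophilic terminus would decide the connection. Lone pairs of the bromine should push density onto C2. The forecaster thought that this would make C2 the better partner for C4, and that the meta paths would have the lower barriers. The forecaster judged that the fluoromethyl group would gain little from an endo arrangement, and that exo should lie below endo within each connection. The forecaster expected that the connection would outweigh the endo-exo gap, and that the barriers would rise from exo meta through endo meta and exo para to endo para.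

The setting, unless another is named: electronic energy, ωB97M-V/def2-TZVP//B3LYP-D3(BJ)/def2-SVP, the gas phase, with a barrier measured from the separated molecules. On the four barriers: the blind forecast that the barriers would rise in the order the exo meta path, the endo meta path, the exo para path and the endo para path does not hold: in rising order of the barrier in electronic energy above the separated molecules at ωB97M-V/def2-TZVP//B3LYP-D3(BJ)/def2-SVP in the gas phase: the endo meta path, 21.3 kcal/mol; the exo meta path, 23.0 kcal/mol, and the endo para path, 23.3 kcal/mol, about the same; the exo para path, 25.3 kcal/mol.

The transition states come next, and with them the changes in the forming bonds. Bond orders are Wiberg bond orders in the IAO basis, at B3LYP-D3(BJ)/def2-SVP. One optimised structure has 2.03 Å for C2-C4 and 2.07 Å for C9-O1 at the transition state of the endo meta path. Of these two bonds, C2-C4 has made 47% of its change in bond order, and C9-O1 has made 33% of its change in bond order. With the para connection the bonds in question change, and the saddle point has 2.03 Å for C9-C4 and 2.04 Å for C2-O1 at the transition state of the endo para path. Of this pair, C9-C4 has made 46% of its change in bond order, and C2-O1 has made 37% of its change in bond order. The other para form has 2.07 Å for C9-C4 and 2.04 Å for C2-O1 at the transition state of the exo para path. Here, C9-C4 has made 45% of its change in bond order, and C2-O1 has made 36% of its change in bond order. The remaining meta form has 2.03 Å for C2-C4 and 2.09 Å for C9-O1 at the transition state of the exo meta path. For these bonds, C2-C4 has made 47% of its change in bond order, and C9-O1 has made 32% of its change in bond order.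

Placed along their paths, the transition state of the endo meta path is central, and the transition state of the endo para path is central. Of the remaining two, the transition state of the exo para path is central, and the transition state of the exo meta path is early.

Setting the two meta forms side by side, the endo meta path is favoured over the exo meta path, of the paths computed. The barrier in electronic energy above the separated molecules at ωB97M-V/def2-TZVP//B3LYP-D3(BJ)/def2-SVP in the gas phase of the endo meta path lies 1.7 kcal/mol below that of the exo meta path. For the two sides of the reaction, in rising order of the reaction energy in electronic energy between the separate, relaxed molecules of the two sides at ωB97M-V/def2-TZVP//B3LYP-D3(BJ)/def2-SVP in the gas phase: the endo meta path, -31.0 kcal/mol, and the exo meta path, -31.0 kcal/mol, and the endo para path, -30.9 kcal/mol, and the exo para path, -30.8 kcal/mol, about the same. The small gap between the endo para and exo para reaction energies can only come from the conformers computed.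

For comparison there is a barrier on the endo meta path of 15.1 kcal/mol in electronic energy above the separated molecules at B3LYP-D3(BJ)/def2-SVP in the gas phase. Beside it stands a barrier on the exo meta path of 17.0 kcal/mol in electronic energy above the separated molecules at B3LYP-D3(BJ)/def2-SVP in the gas phase.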